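`[CH:3]#[N+:5][CH2-:6].COC(C[C:1]#[CH:8])OC>>COC(C[C:1]1=[CH:8][CH2:6][N:5]=[CH:3]1)OC`

`[CH:3]#[N+:5][CH2-:6].c1ccc(CC[C:1]#[CH:8])cc1>>c1ccc(CC[C:1]2=[CH:8][CH2:6][N:5]=[CH:3]2)cc1`

Each of the two reactions drawn here, read from left to right, is a 1,3-dipolar cycloaddition of a nitrile ylide to an alkyne.

Both reactions start from the same nitrile ylide, `[CH:3]#[N+:5][CH2-:6]`, a chain of three atoms: C3, N5 and C6. C3 is a carbon with one hydrogen, drawn with a triple bond to N5, which carries the formal plus charge. N5 is joined by a single bond to C6, a methylene carbon with the formal minus charge. The partner in both is a terminal alkyne: C8 carries a hydrogen, and C1 carries a carbon chain. Two bonds form, C3-C1 and C6-C8, and the drawing has no bond that breaks. C1-C8 is drawn triple in the alkyne and double in the product. The one change sits in the chain on C1, which begins with a methylene carbon in both alkynes. That carbon bears a dimethoxymethyl group in the dimethoxymethyl member, `[CH:8]#[C:1]CC(OC)OC`, and a benzyl group in the benzyl member, `[CH:8]#[C:1]CCc1ccccc1`. Either group has one carbon between it and C1. Each product, `COC(C[C:1]1=[CH:8][CH2:6][N:5]=[CH:3]1)OC` and `[CH:3]1=[N:5][CH2:6][CH:8]=[C:1]1CCc1ccccc1`, is a five-membered ring of one nitrogen and four carbons, with the chain attached. The ring has two double bonds, one of them carbon-nitrogen, and C6 is its one saturated carbon.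

The kind of energy and the medium stay the same throughout: electronic energy, in the gas phase; gaps of 1.0 kcal/mol or less are left uncalled; the energies at both levels rest on the geometries optimised at B3LYP-D3(BJ)/def2-SVP; for either member a barrier is the height above the separated molecules.

At B3LYP-D3(BJ)/def2-SVP, the dimethoxymethyl member has a barrier of 7.0 kcal/mol and the benzyl member one of 5.4 kcal/mol; between the two lies a gap of 1.6 kcal/mol, the benzyl member being the lower.

At ωB97M-V/def2-TZVP the calculation gives 9.0 kcal/mol for the dimethoxymethyl member and 8.0 kcal/mol for the benzyl member: 1.0 kcal/mol apart, and so too close to call.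

Going from B3LYP-D3(BJ)/def2-SVP to ωB97M-V/def2-TZVP, the barrier of the dimethoxymethyl member moves by +2.0 kcal/mol, that of the benzyl member by +2.6 kcal/mol; with its sign, as the benzyl member's barrier less the dimethoxymethyl member's, the gap reads -1.6 kcal/mol and then -1.0 kcal/mol: a move of 0.6 kcal/mol.

For the 164 pairs counted in this class, which 191 reactions make up, barriers move by 2.8 kcal/mol in the median, gaps by 0.4 kcal/mol, each taken without its sign; in eight of ten pairs the gap moves by 0.7 kcal/mol at most; of the 113 pairs whose gap is called at B3LYP-D3(BJ)/def2-SVP, the order at ωB97M-V/def2-TZVP is the same in 85, the reverse in none and too close to call in 28; the count takes in this pair too.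

Where a further pair of the class comes in, the gap at ωB97M-V/def2-TZVP is usually found within 0.7 kcal/mol of the gap at B3LYP-D3(BJ)/def2-SVP; a barrier by itself moves by 2.8 kcal/mol in the median, at least twice as far as a gap (0.4 kcal/mol); these numbers leave aside how near either level comes to the truth.

For this pair the gap's move is 0.6 kcal/mol: within the 0.7 kcal/mol that covers eight cases of ten; and the order that is called at B3LYP-D3(BJ)/def2-SVP cannot be called at ωB97M-V/def2-TZVP.

How often such an estimate holds was counted on some computed cases of the class; for further cases it may hold less often.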